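Exam question: for the step below, which bonds change between which atoms, how far apart do its barriers from two kinds of calculation lie, does the step go with its class, and what allowance does a next step of that class take? In `C[N+:6](=[CH2:3])[N-:2]C(=O)C(F)(F)F.C/[CH:1]=[CH:5]\[N+](=O)[O-]>>C[N:6]1[CH2:3][C@@H:1](C)[C@@H:5]([N+](=O)[O-])[N:2]1C(=O)C(F)(F)F`, three linked atoms of the one molecule react or carry the charges: C3, N6 and N2, with N6 in the middle. C3 is a methylene carbon, doubly bonded to N6. N6 bears a methyl group and a formal positive charge. N2 bears a formal negative charge and a trifluoroacetyl group, whose carbonyl carbon stands directly on N2 and carries the trifluoromethyl group. In the other molecule, C1 and C5 are the two carbons of a double bond, each with one hydrogen; C1 bears a methyl group, C5 bears a nitro group, and these two groups are drawn on the same side of C1-C5. As drawn, from left to right, this step is a 1,3-dipolar cycloaddition of an azomethine imine to an alkene. Two bonds form: C3-C1 joins the methylene carbon to the methyl-bearing alkene carbon, and N2-C5 joins the acylated nitrogen to the nitro-bearing carbon. C3-N6 drops to a single bond, and C1-C5 drops to a single bond. New in the product is a five-membered ring of N6, C3, C1, C5 and N2, in which N6 and N2 carry no formal charge and C1 and C5 are stereocentres as drawn. Geometries from B3LYP-D3(BJ)/def2-SVP; on them electronic energies in the gas phase, barriers from the separated molecules. This step's barrier is 12.9 kcal/mol at M06-2X/def2-TZVP and 12.1 kcal/mol at ωB97M-V/def2-TZVP: it moves by -0.8 kcal/mol. In its class the 339 steps computed alike have a median move of -0.7 kcal/mol; the middle eight tenths reach from -1.2 kcal/mol to -0.1 kcal/mol: this step lies inside that span. On a next step computed alike the M06-2X/def2-TZVP barrier and the class's median together estimate the barrier that ωB97M-V/def2-TZVP would give, allowance 0.6 kcal/mol: for eight of ten or more of the counted steps the allowance was enough. With no median added, this step's two barriers, 12.9 kcal/mol and 12.1 kcal/mol, are 0.8 kcal/mol apart; the sum with the median, 12.2 kcal/mol, is 0.1 kcal/mol off, within the allowance. This step is itself among the 339 steps counted.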